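I start with the drawing. The hydrogen member is `[CH2:1]=[CH:8][CH:2]=[CH2:4].Fc1cc(F)cc(C[CH:3]=[O:9])c1>>Fc1cc(F)cc(C[C@H:3]2[CH2:1][CH:8]=[CH:2][CH2:4][O:9]2)c1`. The aldehyde is `[O:9]=[CH:3]Cc1cc(F)cc(F)c1`: C3 is its carbonyl carbon, double-bonded to O9, and C3 also carries a methylene group that leads to a difluorophenyl ring. The diene is `[CH2:1]=[CH:8][CH:2]=[CH2:4]`, with C1 and C4 as its two ends and C8 and C2 as its inner carbons. Two bonds form: C1-C3 and C4-O9. C3-O9 drops to a single bond. C1-C8 drops to a single bond, C2-C4 drops to a single bond, and C8-C2 rises to a double bond. The product is `Fc1cc(F)cc(C[C@H:3]2[CH2:1][CH:8]=[CH:2][CH2:4][O:9]2)c1`, a ring of six atoms that holds O9.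

Now the one change. The bromo member has the diene `[CH2:4]=[CH:2]/[CH:8]=[CH:1]/Br`, and the aldehyde stays as it is. The bromine replaces a hydrogen on C1. I note where that puts it: on an atom that gains a bond, the diene end that goes to the carbonyl carbon. C4 keeps both its hydrogens.

What should a bromine do there? The forecaster reasoned that the aldehyde would be the electron-poor partner. It reasoned that the diene would have to act as the nucleophile. A bromine on C1 should pull electron density out of that attacking carbon through the sigma framework. Its lone-pair donation into the diene should be weak. The terminus that must attack should then be a somewhat poorer nucleophile. The forecaster concluded that the hydrogen member would have the lower barrier and that the bromo member would lie above it.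

Unless something else is named, an energy here is an electronic energy at ωB97M-V/def2-TZVP on geometries from B3LYP-D3(BJ)/def2-SVP in the gas phase and a barrier is counted from the separated molecules. On the ordering of the pair, the blind forecast that the hydrogen member would have the lower barrier does not hold: the barrier in electronic energy above the separated molecules at ωB97M-V/def2-TZVP//B3LYP-D3(BJ)/def2-SVP in the gas phase for the hydrogen member, 23.6 kcal/mol, is higher than that for the bromo member, 22.5 kcal/mol. The blind forecast of 1.5 kcal/mol for the gap by which the hydrogen member would lie below the other, both barriers taken in electronic energy above the separated molecules at ωB97M-V/def2-TZVP//B3LYP-D3(BJ)/def2-SVP in the gas phase, came out 2.6 kcal/mol too large. As for the one change on C1, the barrier in electronic energy above the separated molecules at ωB97M-V/def2-TZVP//B3LYP-D3(BJ)/def2-SVP in the gas phase of the bromo member lies 1.1 kcal/mol below that of the hydrogen member.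

Now I look inside each transition state. I want a common scale for charge and bond progress before I go on. The bond orders are of Wiberg's kind, in the IAO basis and the charges are IAO charges, at B3LYP-D3(BJ)/def2-SVP. I begin at C1, the atom that carries the change. The charge on C1 at the transition state of the bromo member, -0.22 e, is more positive than that at the transition state of the hydrogen member, -0.29 e. The two forming bonds are my next question, C1-C3 and then C4-O9. I also want the charges on C4, C3 and O9. The two members are about the same in the share of its change in bond order that C1-C3 has made, the share of its change in bond order that C4-O9 has made, the charge on C4, the charge on C3 and the charge on O9, all at the transition state. Along the path, the transition state is central in both members.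

Now I go to the end of the step. The bromo member closes to `Fc1cc(F)cc(C[C@@H:3]2[O:9][CH2:4][CH:2]=[CH:8][C@@H:1]2Br)c1`, with the bromine on the ring carbon C1, bonded to C3. I set its ring beside the ring of the hydrogen member. The reaction energy in electronic energy between the separate, relaxed molecules of the two sides at ωB97M-V/def2-TZVP//B3LYP-D3(BJ)/def2-SVP in the gas phase for the bromo member, -31.0 kcal/mol, is lower than that for the hydrogen member, -29.3 kcal/mol.

One check remains. I look at the same pair of barriers on the geometry's own footing. The barrier in electronic energy above the separated molecules at B3LYP-D3(BJ)/def2-SVP in the gas phase for the bromo member, 15.8 kcal/mol, is lower than that for the hydrogen member, 17.2 kcal/mol.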